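Which bonds have to be made and broken in `COc1ccc([C:2]2=[C:6](C)[CH2:5][S@@:3](=O)[O:1][CH2:7]2)cc1>>COc1ccc([C:2]([C:6](C)=[CH2:5])=[CH2:7])cc1.O=[S:3]=[O:1]`? C5-S3 breaks, and C7-O1 breaks. C2-C7 rises to a double bond, and C5-C6 rises to a double bond. O1-S3 rises to a double bond as well, while C6-C2 drops to a single bond. As drawn, from left to right, this step is a retro-hetero-Diels-Alder loss of sulfur dioxide from a sultine to a diene.

What do you have on the left? You have one molecule, built on a ring of six atoms: C2, C6, C5, S3, O1 and C7, with C7 closing back onto C2. The ring's carbon-carbon double bond lies between C2 and C6. What hangs on those two carbons? C6 carries a methyl group, and C2 carries a benzene ring with a methoxy group para to C2. Now look at the two carbons that lose a heteroatom. C5 and C7 are both methylene carbons, C5 bound to sulfur and C7 bound to oxygen. And the sulfur? S3 is a stereocentre as drawn, bound to C5 and to the ring oxygen O1, with a further oxygen double-bonded to it outside the ring.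

What do you have on the right? You have two separate molecules. One is the open-chain diene, its four carbons running C7, C2, C6, C5, with a methylene end at C7 and another at C5. The other is sulfur dioxide, in which S3 holds O1 and the oxygen that stood outside the ring.

All energies are electronic energies in the gas phase; one set of geometries, optimised at B3LYP-D3(BJ)/def2-SVP, serves both levels; by reaction energy is meant the difference between the separate, relaxed molecules of the two sides. This step's reaction energy reads 12.9 kcal/mol at M06-2X/def2-TZVP and 10.8 kcal/mol at ωB97M-V/def2-TZVP; that is a shift of -2.1 kcal/mol. Within the class, over 326 counted steps, the median shift is -2.0 kcal/mol, with eight of ten between -2.5 kcal/mol and -1.1 kcal/mol; among those counted, this step lies inside that span. As to a further step of the class, take 2.0 kcal/mol off its reaction energy at M06-2X/def2-TZVP to estimate the one at ωB97M-V/def2-TZVP; the margin is 0.9 kcal/mol, that span's farthest reach from its median; such a margin covers the move from one level to the other and says nothing of the error left at the second. Applied to this step, the rule turns 12.9 kcal/mol into 10.9 kcal/mol (less 2.0 kcal/mol); the value computed at ωB97M-V/def2-TZVP is 10.8 kcal/mol; 0.1 kcal/mol apart, inside the margin.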